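Question: what bonds change in the step `N#C[c:5]1[cH:4][cH:7]o[cH:1]1.COC(=O)[C:6](SC)=[CH2:9]>>COC(=O)[C@@:6]1(SC)[C@H:1]2O[C@H:7]([CH:4]=[C:5]2C#N)[CH2:9]1`, and how far does its barrier differ from one level of theory to another on one set of geometries?

Six reacting atoms make up the ring at the saddle point: C1, C5, C4 and C7 from one molecule, and C6 and C9 from the other. In `N#C[c:5]1[cH:4][cH:7]o[cH:1]1`, an oxygen atom links C1 and C7, and the cyano group stands on C5. In `COC(=O)[C:6](SC)=[CH2:9]`, C6 carries the ester group and the methylthio group and is doubly bonded to C9, a methylene end. Reading the two sides of the drawing, C7-C9 forms and C1-C6 forms. C4-C5 rises to a double bond. C7-C4 drops to a single bond, C5-C1 drops to a single bond, and C9-C6 drops to a single bond. As drawn, from left to right, this step is a Diels-Alder reaction. The transition state is exo, with the ester carbonyl group s-cis to the reacting C9-C6 double bond.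

The saddle point and the minima on both sides were optimised at B3LYP-D3(BJ)/def2-SVP, and each other level here is a single point on those geometries. What follows is electronic energy at B3LYP-D3(BJ)/def2-SVP in the gas phase, with each barrier counted from the separated molecules, wherever nothing else is named. What does each other level do to the barrier, and in which direction? What do the barriers themselves come to?

Two of the other levels differ from the geometry's own level in the basis set alone. In the calculation, going from B3LYP-D3(BJ)/def2-SVP to B3LYP-D3(BJ)/6-31G(d)//B3LYP-D3(BJ)/def2-SVP, in electronic energy in the gas phase, moves the barrier, counted from the separated molecules, by 0.1 kcal/mol: the two values count as about the same. With the other basis set, going from B3LYP-D3(BJ)/def2-SVP to B3LYP-D3(BJ)/def2-TZVP//B3LYP-D3(BJ)/def2-SVP, in electronic energy in the gas phase, raises the barrier, counted from the separated molecules, by 3.9 kcal/mol. The remaining two levels differ from the geometry's own level in both functional and basis set. For the first of these, going from B3LYP-D3(BJ)/def2-SVP to M06-2X/6-31G(d)//B3LYP-D3(BJ)/def2-SVP, in electronic energy in the gas phase, raises the barrier, counted from the separated molecules, by 3.8 kcal/mol. For the last of the levels, going from B3LYP-D3(BJ)/def2-SVP to ωB97X-D/6-311+G(d,p)//B3LYP-D3(BJ)/def2-SVP, in electronic energy in the gas phase, raises the barrier, counted from the separated molecules, by 6.1 kcal/mol.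

Now the barriers themselves, in the same order of levels. On the geometries optimised at B3LYP-D3(BJ)/def2-SVP, the saddle point's and those of the minima on both sides, the barrier in electronic energy above the separated molecules in the gas phase comes to 13.0 kcal/mol at B3LYP-D3(BJ)/def2-SVP, 12.9 kcal/mol at B3LYP-D3(BJ)/6-31G(d), 16.9 kcal/mol at B3LYP-D3(BJ)/def2-TZVP, 16.8 kcal/mol at M06-2X/6-31G(d) and 19.1 kcal/mol at ωB97X-D/6-311+G(d,p).

What remains is the energy of the whole step, from the starting molecules to `COC(=O)[C@:6]1(SC)[CH2:9][C@H:7]2[CH:4]=[C:5](C#N)[C@@H:1]1O2`, in which the oxygen atom bridges C1 and C7. The geometry's own level gives a -12.8 kcal/mol reaction energy in electronic energy between the separate, relaxed molecules of the two sides at B3LYP-D3(BJ)/def2-SVP in the gas phase. Next in the order comes a -14.1 kcal/mol reaction energy in electronic energy between the separate, relaxed molecules of the two sides at B3LYP-D3(BJ)/6-31G(d)//B3LYP-D3(BJ)/def2-SVP in the gas phase. The other basis set gives a -7.2 kcal/mol reaction energy in electronic energy between the separate, relaxed molecules of the two sides at B3LYP-D3(BJ)/def2-TZVP//B3LYP-D3(BJ)/def2-SVP in the gas phase. Then comes a -16.8 kcal/mol reaction energy in electronic energy between the separate, relaxed molecules of the two sides at M06-2X/6-31G(d)//B3LYP-D3(BJ)/def2-SVP in the gas phase. The series closes with a -15.2 kcal/mol reaction energy in electronic energy between the separate, relaxed molecules of the two sides at ωB97X-D/6-311+G(d,p)//B3LYP-D3(BJ)/def2-SVP in the gas phase.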